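`CC(C)C[SiH2:5][N:9](C)[C:7](C)=[O:4]`

Two bonds concern us on this board, Si5-O4 and Si5-N9, and we write out the step that holds them: `CC(C)C[SiH2:5][N:9](C)[C:7](C)=[O:4]>>CC(C)C[SiH2:5][O:4]/[C:7](C)=[N:9]/C`. Si5-O4 forms and Si5-N9 breaks in the same step.

Let us read the left side slowly. Si5 carries two hydrogens and an isobutyl group, and its remaining bond goes to N9. N9 bears a methyl group and is joined to C7, and C7 bears a second methyl group and a double bond to O4. On the right side, Si5 is bound to O4, and the double bond lies between C7 and N9. So the silicon changes its partner while N9, C7 and O4 stay joined in a row. In the drawing, N9-C7 rises to a double bond and C7-O4 drops to a single bond. The isobutyl group, the two methyl groups and the two hydrogens stay on the atoms that carry them.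

The step drawn here, read from left to right, is a 1,3-shift of a silyl group from nitrogen to oxygen.

What does it cost to carry the silicon across from N9 to O4? How high is the saddle point, and by how much does that number differ from one level of theory to another? The saddle point and the minima on both sides are optimised at B3LYP-D3(BJ)/def2-SVP, in gas phase, and every other level on our list is a single point on those geometries. For the numbers we now write up, unless something else is named, barriers are counted from the reactant at its lowest located minimum and given in electronic energy, in the gas phase, at B3LYP-D3(BJ)/def2-SVP.

We take the shifts one level at a time. Set against B3LYP-D3(BJ)/def2-SVP, M06-2X/6-311+G(d,p)//B3LYP-D3(BJ)/def2-SVP raises the barrier, counted from the reactant at its lowest located minimum, by 1.5 kcal/mol; both barriers are in electronic energy in the gas phase. And with the basis set held at the one used for the geometries? There, set against B3LYP-D3(BJ)/def2-SVP, ωB97X-D/def2-SVP//B3LYP-D3(BJ)/def2-SVP moves the barrier, counted from the reactant at its lowest located minimum, by 0.0 kcal/mol: the two values count as about the same; both barriers are in electronic energy in the gas phase.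

Now for the height of the saddle point itself. Across our list, on the geometries optimised at B3LYP-D3(BJ)/def2-SVP, the saddle point's and those of the minima on both sides, the barrier in electronic energy above the reactant at its lowest located minimum in the gas phase comes to 15.9 kcal/mol at B3LYP-D3(BJ)/def2-SVP, 14.8 kcal/mol at B3LYP-D3(BJ)/6-31G(d), 17.4 kcal/mol at M06-2X/6-311+G(d,p) and 15.9 kcal/mol at ωB97X-D/def2-SVP.

We turn to the two ends of the step, the reactant and the product, and leave the saddle point aside. The geometry's own level gives a reaction energy of 6.6 kcal/mol between the reactant and the product, each at its lowest located minimum, in electronic energy at B3LYP-D3(BJ)/def2-SVP in the gas phase. Next on the board we write a reaction energy of 5.4 kcal/mol between the reactant and the product, each at its lowest located minimum, in electronic energy at B3LYP-D3(BJ)/6-31G(d)//B3LYP-D3(BJ)/def2-SVP in the gas phase. Beside it stands a reaction energy of 6.6 kcal/mol between the reactant and the product, each at its lowest located minimum, in electronic energy at M06-2X/6-311+G(d,p)//B3LYP-D3(BJ)/def2-SVP in the gas phase. The last line carries a reaction energy of 8.1 kcal/mol between the reactant and the product, each at its lowest located minimum, in electronic energy at ωB97X-D/def2-SVP//B3LYP-D3(BJ)/def2-SVP in the gas phase.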